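Which groups sit at the reacting atoms of `C/[C:3]([C:2](=[O:9])[O:6]O)=[CH:5]/O>>C[C:3](=[C:2]=[O:9])[C@H:5](O)[O:6]O`? A peroxy acid group stands at one end of the reacting carbon chain, a hydroxyl group at the other, and a methyl group on the carbon between them. The class of this step gathers steps that start from one molecule, drawn from two public data sets and recomputed alike, in each of which, as here, a carbon-oxygen bond forms, a carbon-oxygen bond breaks, a carbon-carbon single bond becomes a double bond and a carbon-carbon double bond becomes a single bond. For the class it counts which bonds change and which of them share an atom, nothing else in the molecule; no member has more than 10 non-hydrogen atoms.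

What exactly is the reactant? It is a peroxy acid in which C2 carries O9 as its carbonyl oxygen and O6 as the inner oxygen of the peroxy group. C2 is attached to C3, which bears the methyl group and is double-bonded to C5. C5 carries one hydrogen and the hydroxyl group: the reactant is an enol as well.

Which bonds change? The hydroperoxy group passes from C2 to C5: the C2-O6 bond breaks and the new bond C5-O6 forms. C3-C5 drops to a single bond, and C2-C3 rises to a double bond. At the saddle point C2, C3, C5 and O6 form a four-membered ring, and O9 lies outside it.

What is new in the product? It is a ketene: C2 is now double-bonded to both C3 and O9. C5 is a new stereocentre, bearing hydrogen, the hydroxyl group, the hydroperoxy group through O6, and C3 by a single bond.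

Electronic energies in the gas phase, barriers from the minimum at the reactant end of the path; both levels on geometries from B3LYP-D3(BJ)/def2-SVP.

At M06-2X/def2-TZVP this step's barrier is 59.4 kcal/mol, at ωB97M-V/def2-TZVP 56.2 kcal/mol: a move by -3.2 kcal/mol. Its class, 302 steps computed alike, has a median of -3.6 kcal/mol for that change, with eight of ten from -4.7 kcal/mol to -2.9 kcal/mol: this step lies inside that span. The barrier at M06-2X/def2-TZVP with the class's median added came within 1.1 kcal/mol of the barrier at ωB97M-V/def2-TZVP in eight of ten or more of these steps: allow for as much on a next step of the class. If nothing is added, this step's barrier at M06-2X/def2-TZVP is 3.2 kcal/mol off the one at ωB97M-V/def2-TZVP; with the median added the sum reads 55.8 kcal/mol and misses by 0.4 kcal/mol: within the allowance. This step is itself among the 302 steps counted.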